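Here is the step as drawn, and you start with what sits around the reacting atoms: `COC(OC)[C:5]#[N+:2][N-:7][C:8](OC)=[O:6]>>COC(OC)[c:5]1[o:6][c:8](OC)[n:7][n:2]1`. C5 carries the group with two methoxy groups on one carbon, and it is triply bonded to N2. N2 bears the positive formal charge, and its neighbour N7 bears the negative one. N7 is bonded to C8, and C8 carries a methoxy group and the doubly bonded O6. What has to happen? C5 and O6 stand apart in the reactant and are joined in the product, a five-membered ring, so C5-O6 is the new bond. The step drawn here, read from left to right, is a ring closure of an N-acyl nitrile imine to a 1,3,4-oxadiazole. The ring closes through the carbonyl oxygen of the alkoxycarbonyl group on nitrogen, not through that group's alkoxy oxygen.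

You have the saddle point and the minima on both sides as optimised at B3LYP-D3(BJ)/def2-SVP in gas phase, and every other level here is a single point on those geometries. How high is the barrier at each level? How far apart do the levels put it? Unless something else is named, barriers are counted from the reactant at its lowest located minimum and given in electronic energy, in the gas phase, at B3LYP-D3(BJ)/def2-SVP.

Take the shifts before the barriers, beginning with the dispersion term. In the computed energies, at B3LYP-D3(BJ)/def2-SVP, in electronic energy, the D3(BJ) dispersion term moves the barrier, counted from the reactant at its lowest located minimum, by 0.9 kcal/mol: the two values count as about the same. Now change only the basis set, taking two others one at a time. Going from B3LYP-D3(BJ)/def2-SVP to B3LYP-D3(BJ)/6-31G(d)//B3LYP-D3(BJ)/def2-SVP, in electronic energy in the gas phase, lowers the barrier, counted from the reactant at its lowest located minimum, by 2.0 kcal/mol. Going from B3LYP-D3(BJ)/def2-SVP to B3LYP-D3(BJ)/def2-TZVP//B3LYP-D3(BJ)/def2-SVP, in electronic energy in the gas phase, moves the barrier, counted from the reactant at its lowest located minimum, by 0.8 kcal/mol: the two values count as about the same. Next, you change the functional and keep a triple-zeta basis set. Going from B3LYP-D3(BJ)/def2-SVP to M06-2X/def2-TZVP//B3LYP-D3(BJ)/def2-SVP, in electronic energy in the gas phase, moves the barrier, counted from the reactant at its lowest located minimum, by 0.6 kcal/mol: the two values count as about the same. One more functional remains, this time with its own basis set. Going from B3LYP-D3(BJ)/def2-SVP to ωB97X-D/6-311+G(d,p)//B3LYP-D3(BJ)/def2-SVP, in electronic energy in the gas phase, lowers the barrier, counted from the reactant at its lowest located minimum, by 1.3 kcal/mol.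

So what are the barriers themselves? In the calculation, with the saddle point and the minima on both sides kept as optimised at B3LYP-D3(BJ)/def2-SVP, the barrier in electronic energy above the reactant at its lowest located minimum in the gas phase comes to 12.2 kcal/mol at B3LYP-D3(BJ)/def2-SVP, 13.1 kcal/mol at B3LYP/def2-SVP, 10.2 kcal/mol at B3LYP-D3(BJ)/6-31G(d), 11.4 kcal/mol at B3LYP-D3(BJ)/def2-TZVP, 12.8 kcal/mol at M06-2X/def2-TZVP and 10.9 kcal/mol at ωB97X-D/6-311+G(d,p).

Now turn to the far end of the path: where does the product stand against the reactant at each of these levels? The calculation gives a reaction energy of -22.6 kcal/mol between the reactant and the product, each at its lowest located minimum, in electronic energy at B3LYP-D3(BJ)/def2-SVP in the gas phase. Beside it you can place a reaction energy of -21.9 kcal/mol between the reactant and the product, each at its lowest located minimum, in electronic energy at B3LYP/def2-SVP//B3LYP-D3(BJ)/def2-SVP in the gas phase. The two other basis sets come next, and the first of them brings a reaction energy of -25.7 kcal/mol between the reactant and the product, each at its lowest located minimum, in electronic energy at B3LYP-D3(BJ)/6-31G(d)//B3LYP-D3(BJ)/def2-SVP in the gas phase. The second brings a reaction energy of -21.9 kcal/mol between the reactant and the product, each at its lowest located minimum, in electronic energy at B3LYP-D3(BJ)/def2-TZVP//B3LYP-D3(BJ)/def2-SVP in the gas phase. For the remaining two levels, you find a reaction energy of -28.8 kcal/mol between the reactant and the product, each at its lowest located minimum, in electronic energy at M06-2X/def2-TZVP//B3LYP-D3(BJ)/def2-SVP in the gas phase. Finally, you have a reaction energy of -28.0 kcal/mol between the reactant and the product, each at its lowest located minimum, in electronic energy at ωB97X-D/6-311+G(d,p)//B3LYP-D3(BJ)/def2-SVP in the gas phase.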